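`N#CC[N:6]=[N+:3]=[N-:9].c1cc([C:4]#[CH:5])ccn1>>N#CC[n:6]1[n:3][n:9][c:4](-c2ccncc2)[cH:5]1`

`C[Si](C)(C)[N:6]=[N+:3]=[N-:9].c1cc([C:4]#[CH:5])ccn1>>C[Si](C)(C)[n:6]1[n:3][n:9][c:4](-c2ccncc2)[cH:5]1`

The two reactions shown share their class: either one, taken from left to right as drawn, is a 1,3-dipolar cycloaddition of an azide to an alkyne.

The single change between the two reactions is the group on N6: a cyanomethyl group in the cyanomethyl member, a trimethylsilyl group in the trimethylsilyl member. The left-hand side of each reaction holds two separate molecules. One is the azide, an unbranched chain of the three nitrogen atoms N6, N3 and N9, with a positive formal charge on N3 and a negative formal charge on N9. The other, common to both members, is a pyridine ring with an ethynyl group opposite the ring nitrogen: C4 is the alkyne carbon attached to the pyridine ring, and C5 is the terminal alkyne carbon, which bears a hydrogen. The right-hand side holds one molecule, built around a five-membered ring of N6, N3, N9, C4 and C5, with the pyridine ring on C4 and the hydrogen on C5. Two bonds form and close this ring: N6-C5 and N9-C4. No pair of labelled atoms comes apart; gone are the triple bond between C5 and C4 and the two formal charges. The varied group sits directly on N6, an atom that gains a new bond, on both sides of the reaction. The cyanomethyl group is attached there through its methylene carbon, the trimethylsilyl group through its silicon atom.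

Reaction energies are ranked with their signs, the more negative being the lower, and not ranked at 1.0 kcal/mol or less apart; one definition serves both members: right-hand side less left-hand side, taken between the separate, relaxed molecules of the two sides; the four numbers rest on the structures optimised at B3LYP-D3(BJ)/def2-SVP; what is compared throughout is the electronic reaction energy in the gas phase.

For the reaction energy at B3LYP/def2-SVP the calculation returns -69.5 kcal/mol for the cyanomethyl member and -62.7 kcal/mol for the trimethylsilyl member: a difference of 6.8 kcal/mol, and the cyanomethyl member lies lower.

The cyanomethyl member has a reaction energy of -75.1 kcal/mol at B3LYP-D3(BJ)/def2-SVP, the trimethylsilyl member one of -69.3 kcal/mol; the difference comes to 5.8 kcal/mol, and the lower value belongs to the cyanomethyl member.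

The difference, the trimethylsilyl member's reaction energy less the cyanomethyl member's, is what a formal exchange would cost or give: the trimethylsilyl member's reaction forwards together with the cyanomethyl member's backwards.

As the level changes, the cyanomethyl member's reaction energy shifts by -5.6 kcal/mol, the trimethylsilyl member's by -6.6 kcal/mol: the difference goes from +6.8 kcal/mol to +5.8 kcal/mol, a change of 1.0 kcal/mol.

In this class, where 697 pairs of 504 reactions are counted, a pair's difference changes by a median of 0.5 kcal/mol, against 6.4 kcal/mol for a reaction energy alone, both as sizes; in eight pairs out of ten the change is 1.0 kcal/mol or less; ranking is possible at B3LYP/def2-SVP for 446 pairs: at B3LYP-D3(BJ)/def2-SVP the ranking comes out the same in 388, opposite in 4, too close to call in 54; the pairs counted for the class include this pair.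

For one more pair from the class, the difference at B3LYP-D3(BJ)/def2-SVP can be put equal to the one at B3LYP/def2-SVP, a rule that is off by 1.0 kcal/mol or less eight times out of ten; in 388 of the 446 ranked pairs the lower member stays the same; a difference changes by 0.5 kcal/mol in the median, a reaction energy on its own shifts by 6.4 kcal/mol: at least twice as much; the accuracy of either level is not what these counts test.

In this pair the difference changes by 1.0 kcal/mol, within the rule's 1.0 kcal/mol; and the cyanomethyl member keeps the lower reaction energy from B3LYP/def2-SVP to B3LYP-D3(BJ)/def2-SVP.

How often such an estimate holds was counted on some computed cases of the class; for further cases it may hold less often.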